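`CC(=O)[N-:1]/[N+:6](C)=[N:5]/C(F)(F)F.C[C:3]#[CH:4]`

In the drawing, an acetyl group stands on N1, a methyl group on N6, a trifluoromethyl group on N5 and a methyl group on C3, while C4 bears a hydrogen: `CC(=O)[N-:1]/[N+:6](C)=[N:5]/C(F)(F)F.C[C:3]#[CH:4]>>CC(=O)[N:1]1[N:6](C)[N:5](C(F)(F)F)[CH:4]=[C:3]1C`. As drawn, from left to right, this step is a 1,3-dipolar cycloaddition of an azimine to an alkyne. The azimine is an open chain of three nitrogens, N1, N6 and N5. N1 carries the formal negative charge and N6 the formal positive charge, and N6 is joined to N5 by a double bond. The partner is a terminal alkyne, with a triple bond between C3 and C4. The product is a neutral ring of five atoms, running N1, N6, N5, C4, C3 and back to N1. Two bonds are new on the product side: N5-C4 joins the nitrogen with the trifluoromethyl group to the alkyne's terminal carbon, and N1-C3 joins the nitrogen with the acetyl group to the alkyne carbon with the methyl group. No bond is gone as drawn, and no atom leaves either molecule. N5-N6 drops to a single bond, and C4-C3 is a double bond in the ring. Each of the three ring nitrogens has three single bonds.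

A reaction energy is the difference between the separate, relaxed molecules of the two sides; the energies are electronic, in the gas phase; one set of geometries, optimised at B3LYP-D3(BJ)/def2-SVP, serves both levels. For this step the calculation gives a reaction energy of -59.7 kcal/mol at B3LYP/def2-SVP and of -67.6 kcal/mol at B3LYP-D3(BJ)/def2-SVP: a shift of -7.9 kcal/mol. Within the class, over 413 counted steps, the shift has its median at -8.1 kcal/mol; -9.8 kcal/mol to -6.8 kcal/mol holds eight of ten; this step is among those counted and lies inside that span. For a further step in this class, its reaction energy at B3LYP/def2-SVP less 8.1 kcal/mol stands for the one at B3LYP-D3(BJ)/def2-SVP, give or take 1.7 kcal/mol (how far the span above reaches from its median); such a margin covers the move from one level to the other and says nothing of the error left at the second. This step by the rule: -59.7 kcal/mol less 8.1 kcal/mol comes to -67.8 kcal/mol; at B3LYP-D3(BJ)/def2-SVP the calculation gives -67.6 kcal/mol, 0.2 kcal/mol away, inside the margin.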